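`[CH:2]#[CH:6].C1CC1O[BH:7]OC1CC1>>C1CC1O[B:7](OC1CC1)[CH:2]=[CH2:6]`

`[CH:2]#[CH:6].c1coc(O[BH:7]Oc2ccco2)c1>>c1coc(O[B:7](Oc2ccco2)[CH:2]=[CH2:6])c1`

Read from left to right, both reactions drawn here are of one class: each is a hydroboration of an alkyne by a free monomeric borane, boron and hydrogen adding to one side over four centres.

In the cyclopropyl member and the 2-furyl member alike, the alkyne partner is acetylene, with C2 and C6 joined by a triple bond and one hydrogen on each carbon. The second partner in each is a borane in which B7 carries H7 and two oxygen atoms. The same atoms react in both: the C2-B7 bond forms, the C6-H7 bond forms, and the B7-H7 bond breaks. C2-C6 is a triple bond in the reactant and a double bond in the product.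

The one change lies in the group on the two oxygen atoms of the borane. In the cyclopropyl member, each oxygen is bonded to a carbon of a three-membered carbon ring. In the 2-furyl member, each oxygen is bonded to a carbon of a five-membered ring of four carbons and one oxygen, at the position next to that ring oxygen. The changed group thus stands on no reacting atom but on a neighbour of one: an oxygen atom lies between it and B7, and the group appears twice in each borane. Each product has B7 bonded to C2 of a vinyl group, with C2 carrying one hydrogen and C6 carrying the former H7 and a second hydrogen, and both oxygen-bound groups of its member remain on boron.

At 1.0 kcal/mol or less a gap counts as too close to call; the kind of energy and the level stay the same throughout: electronic energy, at B3LYP-D3(BJ)/def2-SVP; one set of geometries, from the gas phase, serves both media; the zero of both barriers is the separated molecules.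

In the gas phase the calculation gives 29.6 kcal/mol for the cyclopropyl member and 21.9 kcal/mol for the 2-furyl member: the 2-furyl member has the lower barrier, by 7.7 kcal/mol.

The cyclopropyl member's barrier stands at 28.0 kcal/mol and the 2-furyl member's at 20.1 kcal/mol in a conductor-like polarizable continuum model of acetonitrile: the two lie 7.9 kcal/mol apart, and the 2-furyl member has the lower barrier.

The cyclopropyl member's barrier moves by -1.6 kcal/mol from the gas phase to the conductor-like model of acetonitrile, the 2-furyl member's by -1.8 kcal/mol; taken as the 2-furyl member's barrier less the cyclopropyl member's, the gap is -7.7 kcal/mol in the gas phase and -7.9 kcal/mol in the conductor-like model of acetonitrile, a move of 0.2 kcal/mol.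

Across 37 counted pairs of 43 reactions in this class, a barrier's move has a median size of 1.0 kcal/mol, a gap's move one of 0.5 kcal/mol, and eight of ten gaps move by no more than 1.3 kcal/mol; where the gap is called in the gas phase, in 30 pairs, the order holds in the conductor-like model of acetonitrile in 30, turns in none and is too close to call in none; this pair is one of those counted.

If a further pair of this class is in question, the gap in the conductor-like model of acetonitrile is estimated as the gap in the gas phase, plus or minus 1.3 kcal/mol in eight cases of ten; a barrier by itself moves by 1.0 kcal/mol in the median, at least twice as far as a gap (0.5 kcal/mol); the 1.3 kcal/mol comes from the spread of the gaps' moves and says nothing of the error of the continuum model.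

This pair's gap moves by 0.2 kcal/mol, within the allowance of 1.3 kcal/mol; the 2-furyl member has the lower barrier in the gas phase and in the conductor-like model of acetonitrile alike: the order holds.

How often such an estimate holds was counted on some computed cases of the class; for further cases it may hold less often.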